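`CC1(C)[NH:7][C@H:9]1C#N`

N7-H9 is the bond to be made and C9-H9 the bond to be broken in `CC1(C)[NH:7][C@H:9]1C#N>>CC1(C)[NH2+:7][C-:9]1C#N`. What changes in this step is this: a hydrogen-nitrogen bond forms and a carbon-hydrogen bond breaks; the class of this step holds steps that start from one molecule, taken from two public data sets and computed anew, that share one pattern of such changes with it. Of a structure only the changing bonds, and which of them have an atom in common, decide on membership; 9 non-hydrogen atoms is the largest member's size. The reactant is a neutral aziridine, a three-membered ring built from one nitrogen and two carbons. N7 is the ring nitrogen; it bears one hydrogen and is bonded to both ring carbons. One of these carbons carries no label and bears two methyl groups. The other is C9, a stereocentre as drawn, which bears H9 and a cyano group. N7 and C9 are direct neighbours in the ring, and H9 is the one atom that changes its partner, passing from C9 to N7 across that ring edge. No second molecule takes part, and no other atom enters the exchange. In the same step C9-H9 breaks and N7-H9 forms. In the product N7 bears two hydrogens, the former H9 and the one it had, and a formal positive charge. C9 now bears no hydrogen; it holds a formal negative charge and is bonded to the cyano group and its two ring neighbours. The geometries come from B3LYP-D3(BJ)/def2-SVP; the barriers, electronic energies in the gas phase, count from the minimum at the reactant end of the path. This step's barrier reads 63.7 kcal/mol at M06-2X/def2-TZVP and 61.9 kcal/mol at ωB97M-V/def2-TZVP, a move by -1.8 kcal/mol. The class's own record, 223 steps computed alike: a median move of -1.2 kcal/mol, eight of ten from -2.5 kcal/mol to 0.0 kcal/mol: this step lies inside that span. A median move of -1.2 kcal/mol is less than the scatter around it: the allowance counts for more than the median; for a next step of this class computed alike, add the class's median to its barrier at M06-2X/def2-TZVP and allow 1.3 kcal/mol either way for the barrier at ωB97M-V/def2-TZVP: it held in eight of ten or more of these steps. Taken as it is, this step's barrier at M06-2X/def2-TZVP misses the one at ωB97M-V/def2-TZVP by 1.8 kcal/mol; the class's median added gives a sum of 62.5 kcal/mol, 0.6 kcal/mol away: within the allowance. This step belongs to the 223 steps counted.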